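In `[CH:4]#[N+:8][O-:1].C1C[C:5](=[O:6])C1>>C1C[C:5]2(C1)[O:1][N:8]=[CH:4][O:6]2`, one hydrogen sits on the nitrile oxide carbon C4, and two ring methylene groups flank the carbonyl carbon C5. As drawn, from left to right, this step is a 1,3-dipolar cycloaddition of a nitrile oxide to a carbonyl group. In the nitrile oxide, C4 is triply bonded to N8, which carries a formal positive charge and bears O1, the site of the formal negative charge. The ketone is cyclobutanone: C5 lies in a four-membered carbocycle and is doubly bonded to O6. Two bonds form, C4-O6 and O1-C5, each joining one end of the nitrile oxide to one atom of the carbonyl group. C4-N8 goes from a triple to a double bond, and O6-C5 drops to a single bond. The product is a spiro compound with a new five-membered ring that holds both oxygens; C5, now bearing O1 and O6, is the atom shared by the two rings, and the formal charges are gone. Gas phase, electronic energies, barriers from the separated molecules; the geometries come from B3LYP-D3(BJ)/def2-SVP. Between B3LYP-D3(BJ)/def2-SVP and ωB97M-V/def2-TZVP this step's barrier moves by +2.0 kcal/mol: from 14.4 kcal/mol to 16.4 kcal/mol. The class's own record, 69 steps computed alike: a median move of +2.2 kcal/mol, eight of ten from +1.5 kcal/mol to +3.0 kcal/mol: this step lies inside that span. For a next step computed alike expect the barrier at ωB97M-V/def2-TZVP within 0.8 kcal/mol of its barrier at B3LYP-D3(BJ)/def2-SVP plus the class's median: eight of ten or more of the counted steps lay inside. 2.0 kcal/mol is this step's miss with nothing added, 0.2 kcal/mol its miss with the median added (14.4 kcal/mol gives 16.6 kcal/mol, against 16.4 kcal/mol at ωB97M-V/def2-TZVP); the second is within the allowance. This step belongs to the 69 steps counted.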